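Given `CC(C)=C(c1ccccc1)N(CCCOC(C)C)C(=O)[CH2:3][Cl:6].COC(=O)C[S-:4]>>COC(=O)C[S:4][CH2:3]C(=O)N(CCCOC(C)C)C(=C(C)C)c1ccccc1.[Cl-:6]`, the forecaster thought that S4 should attack C3 from the back while the chloride leaves.

As drawn, from left to right, this step is a displacement of chloride from a chloroacetamide by a thiolate.

In the substrate C3 is a methylene carbon bonded to Cl6 and to the amide carbonyl, and the amide nitrogen carries the alkene carbon with the phenyl group plus a chain ending in an isopropyl ether. In the thioglycolate thiolate S4 bears the negative charge and stands on a methylene carbon next to the ester group. Between reactants and products C3-S4 forms and C3-Cl6 breaks.

How high should the barrier be? The forecaster judged C3 open to attack. It reasoned that the groups on the enamide nitrogen should stand too far off to block the approach. It also reasoned that the adjacent carbonyl should lower the barrier by mixing its antibonding orbital with the breaking bond. The thiolate was thought to be held to the substrate by contacts to acidic hydrogens and the polar amide. Some of that binding should be given up at the ordered transition state, so the barrier should not vanish. The forecaster concluded with a single free-energy value.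

How stretched should the two bonds be? The forecaster expected a clearly exothermic step, and it reasoned that the transition state should therefore be somewhat early. C3-Cl6 should be stretched beyond its normal length. C3-S4 should stay long, well beyond its length in the product.

What does the calculation give for the barrier? Unless something else is named, an energy here is a free energy (low modes after Grimme, 1 atm) from OrbMol v2 in the gas phase and a barrier is counted from the complex of the two partners. OrbMol v2 mimics ωB97M-V/def2-TZVPD; it is a neural network potential and no DFT calculation; only one starting conformer was followed. The step comes out with an 8.3 kcal/mol barrier, and the blind forecast of 9.0 kcal/mol for the barrier turned out 0.7 kcal/mol too high, which counts as a hit.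

How are the three reacting atoms arranged at the saddle point? The optimised structure has an angle S4-C3-Cl6 of 170° at the transition state.

How far have the two bonds changed there? Bond orders are Wiberg bond orders from GFN2-xTB and charges are GFN2-xTB charges, on the potential's geometries. The calculation pairs C3-S4 with a bond order of 0.38 at the transition state with C3-Cl6 with a bond order of 0.48.

Now the lengths of the bond to chlorine. The substrate shows C3-Cl6 measuring 1.82 Å at the reactant end of the path. The computed geometry gives C3-Cl6 measuring 2.21 Å at the transition state, and the forecast of 2.24 Å for C3-Cl6 turned out 0.03 Å too long, which counts as a hit.

The bond to sulfur remains. The product `COC(=O)C[S:4][CH2:3]C(=O)N(CCCOC(C)C)C(=C(C)C)c1ccccc1` has C3-S4 measuring 1.81 Å at the product end of the path. Its computed counterpart is C3-S4 measuring 2.47 Å at the transition state, and the forecast of 2.52 Å for C3-S4 turned out 0.05 Å too long, which counts as a hit.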